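Take your seat beside the forecaster. It could see the structures, the bonds that change, the level and the medium; it could see no number of the calculation. Look at the reaction as it was drawn: `COC(OC)[C@@H:8]([CH:4]=[CH2:6])[O:3][C:2](C(F)(F)F)=[NH:7]>>COC(OC)/[CH:8]=[CH:4]/[CH2:6][NH:7][C:2](C(F)(F)F)=[O:3]`.

As drawn, from left to right, this step is a [3,3]-sigmatropic rearrangement of an allylic imidate to an amide (the Overman type).

Read the left side with me, atom by atom. C8 carries the dimethoxymethyl group, the oxygen O3 and the vinyl unit made of C4 and C6. O3 links C8 to C2, and C2 carries the trifluoromethyl group and a double bond to N7. Now read the right side. N7 sits on C6, C2 has a double bond to O3, and the double bond of the chain lies between C8 and C4. Which bonds must change to get there? N7-C6 forms and O3-C8 breaks. C2-O3 rises to a double bond while N7-C2 drops to a single bond. C8-C4 rises to a double bond while C4-C6 drops to a single bond. Walk along O3, C2, N7, C6, C4 and C8, and you have counted the six atoms of the ring in which all of this happens.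

What would you reason from these drawings? The forecaster reasoned that the trifluoromethyl group on C2 would make N7 a weaker nucleophile toward C6. It reasoned that the same group would help the O3-C8 bond to loosen with some charge separation. The forecaster pictured a saddle point of slightly dissociative character. The forecaster expected N7-C6 to be the shorter of the two changing distances there, and it expected O3-C8 to be the longer. The forecaster reasoned that the barrier would have two sources: the six-atom array would have to be reached from a flexible open chain, and the nitrogen would be deactivated by the trifluoromethyl group. The forecaster thought the amide would lie much lower than the imidate, yet it judged that the saddle point would sit central.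

Now open the calculation. Its saddle point has the six ring atoms lying in a chair. How far apart are the two reacting pairs at that point? Take the breaking bond: the path begins with O3-C8 at 1.45 Å at the reactant end of the path, and the saddle point has O3-C8 at 2.00 Å at the transition state. The forecast of 2.20 Å for O3-C8 proved 0.20 Å too long. Then the new bond: the path ends with N7-C6 at 1.45 Å at the product end of the path, and the saddle point has N7-C6 at 2.25 Å at the transition state. The forecast of 2.05 Å for N7-C6 proved 0.20 Å too short.

Distances are one measure, and bonding is another. Here is the scale for it: bond orders are Wiberg bond orders in the IAO basis and charges are IAO charges, at B3LYP-D3(BJ)/def2-SVP. The two bonds in question stand at a bond order of 0.28 for N7-C6 at the transition state and a bond order of 0.36 for O3-C8. What about the bonds that sit between them in the ring? Around C2 the structure has a bond order of 1.38 for C2-O3 and a bond order of 1.57 for N7-C2, and along the carbon chain it has a bond order of 1.38 for C8-C4 and a bond order of 1.54 for C4-C6. Set each main bond against its whole journey: N7-C6 stands at 28% of its change in bond order, and O3-C8 stands at 60% of its change in bond order. The two forming and breaking bonds have made 44% of their change in bond order on average.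

Where does that leave the saddle point on the path? The blind forecast that the transition state would be central holds: the saddle point is central. O3-C8 is further along than N7-C6 at the transition state, and along the path O3-C8 changes before N7-C6. The calculation also assigns a synchronicity of 0.64 at the transition state. And how many stages are there? The path runs in one stage. The motion across the saddle point comes with a single imaginary frequency of 374i cm-1. Of the stretching of the two forming and breaking bonds in the imaginary mode, N7-C6 makes up 57%.

You can follow charge on the atoms as well. For O3 the pair is a charge of -0.33 e on O3 at the reactant end of the path and a charge of -0.44 e on O3 at the transition state. For C6 the pair is a charge of -0.28 e on C6 at the reactant end of the path and a charge of -0.15 e on C6 at the transition state.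

That leaves the energies, and here are their terms: the level is ωB97M-V/def2-TZVP//B3LYP-D3(BJ)/def2-SVP in the gas phase, the energies are given in electronic energy and a barrier is counted from the reactant at its lowest located minimum, unless something else is named. From start to finish the step comes out with a -21.1 kcal/mol reaction energy at ωB97M-V/def2-TZVP//B3LYP-D3(BJ)/def2-SVP in the gas phase, in electronic energy, between the reactant and the product, each at its lowest located minimum. And how high is the pass between the two ends? The calculation arrives at a 32.1 kcal/mol barrier at ωB97M-V/def2-TZVP//B3LYP-D3(BJ)/def2-SVP in the gas phase, in electronic energy, above the reactant at its lowest located minimum. The blind forecast of 28.0 kcal/mol for the barrier in electronic energy above the reactant at its lowest located minimum at ωB97M-V/def2-TZVP//B3LYP-D3(BJ)/def2-SVP in the gas phase proved 4.1 kcal/mol too low.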